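`C[SiH:1](C)[O:9]/[CH:6]=[CH:2]\[CH:4]=[N:5]\C1CC1>>C[SiH:1](C)[N:5](C1CC1)/[CH:4]=[CH:2]\[CH:6]=[O:9]`

`C[SiH:1](C)[O:9]/[CH:6]=[CH:2]\[CH:4]=[N:5]\c1ccc(Cl)cc1>>C[SiH:1](C)[N:5](c1ccc(Cl)cc1)/[CH:4]=[CH:2]\[CH:6]=[O:9]`

Each of the two reactions drawn here, read from left to right, is a 1,5-shift of a silyl group from oxygen to nitrogen.

Both reactants are built on one frame: a chain of three carbons, C6, C2 and C4, with O9 on C6 and N5 on C4. In the cyclopropyl member and the 4-chlorophenyl member alike, C6 is double-bonded to C2, C4 is double-bonded to N5, and O9 carries a dimethylsilyl group, whose silicon, Si1, also bears one hydrogen. Each reactant is a silyl ether of an enol with an imine at the other end of the chain. In both reactions N5-Si1 forms and O9-Si1 breaks. Along the chain, C6-O9 rises to a double bond, C2-C6 drops to a single bond, C4-C2 rises to a double bond and N5-C4 drops to a single bond. The two methyl groups and the hydrogen stay on Si1. Each product is an aldehyde, with C6 as its carbonyl carbon and O9 as its oxygen, and N5 is now an amine nitrogen bonded to Si1, to C4 and to the varied group. That group is the one change between the two reactions: a three-membered carbon ring in the cyclopropyl member, and a benzene ring in the 4-chlorophenyl member, with chlorine on the ring carbon opposite the one bonded to N5. It sits directly on N5, a reacting atom that takes up the new bond to silicon, and its own bond to N5 is drawn in reactant and product alike.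

Either member's barrier starts from the reactant at its lowest located minimum; electronic energy and the gas phase apply to every barrier here; no lower barrier is named where the two lie within 1.0 kcal/mol; the energies at both levels rest on the geometries optimised at B3LYP-D3(BJ)/def2-SVP.

At M06-2X/def2-TZVP the barrier is 9.7 kcal/mol for the cyclopropyl member and 8.6 kcal/mol for the 4-chlorophenyl member; the gap is 1.1 kcal/mol, and the lower barrier is the 4-chlorophenyl member's.

At ωB97M-V/def2-TZVP, the cyclopropyl member has a barrier of 8.0 kcal/mol and the 4-chlorophenyl member one of 6.7 kcal/mol: the 4-chlorophenyl member has the lower barrier, by 1.3 kcal/mol.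

Between M06-2X/def2-TZVP and ωB97M-V/def2-TZVP the two barriers move by -1.7 kcal/mol (the cyclopropyl member) and -1.9 kcal/mol (the 4-chlorophenyl member); taken as the 4-chlorophenyl member's barrier less the cyclopropyl member's, the gap is -1.1 kcal/mol at M06-2X/def2-TZVP and -1.3 kcal/mol at ωB97M-V/def2-TZVP, a move of 0.2 kcal/mol.

Across 72 counted pairs of 62 reactions in this class, the same change of level moves a barrier by 1.3 kcal/mol in the median and a pair's gap by 0.4 kcal/mol, sizes without sign; eight of ten gaps move by 0.7 kcal/mol or less; where the gap is called at M06-2X/def2-TZVP, in 51 pairs, the order holds at ωB97M-V/def2-TZVP in 50, turns in none and is too close to call in 1; this pair is among those counted.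

With a further pair of the class in view, the gap at ωB97M-V/def2-TZVP is estimated as the gap at M06-2X/def2-TZVP, plus or minus 0.7 kcal/mol in eight cases of ten; the barriers themselves move at least twice as far: 1.3 kcal/mol in the median against 0.4 kcal/mol; what is counted is what the change of level does to a pair's gap, not the error of either level.

For this pair the gap's move is 0.2 kcal/mol: within the 0.7 kcal/mol that covers eight cases of ten; the pair's order holds: the 4-chlorophenyl member has the lower barrier at M06-2X/def2-TZVP and at ωB97M-V/def2-TZVP.

How often such an estimate holds was counted on some computed cases of the class; for further cases it may hold less often.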